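`N#CC[C@H:5]1[CH2:8][N:6]1[N:2]=O`

I start with the left side of the drawing. It holds a three-membered ring of two carbons and one nitrogen. C5 and C8 are the carbons, and N6 is the nitrogen. C5 carries a methylene that bears the cyano group. C8 is a plain methylene end. N6 carries the nitroso group through N2. I write the step down: `N#CC[C@H:5]1[CH2:8][N:6]1[N:2]=O>>N#CC[CH:5]=[CH2:8].O=[N+:2]=[N-:6]`. C5-N6 breaks and C8-N6 breaks. C5-C8 rises to a double bond, and N6-N2 rises to a double bond.

The step drawn here, read from left to right, is a cheletropic loss of nitrous oxide from an N-nitrosoaziridine.

That settles the bonds, so I move to the height. How high is the saddle point? What happens to that number when I change the kind of energy? From where do I count it? I take these in turn.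

Energies are given in electronic energy at ωB97M-V/def2-TZVP//B3LYP-D3(BJ)/def2-SVP in the gas phase, unless something else is named, and a barrier is counted from the reactant at its lowest located minimum. The calculation gives this step a barrier of 30.2 kcal/mol in electronic energy above the reactant at its lowest located minimum at ωB97M-V/def2-TZVP//B3LYP-D3(BJ)/def2-SVP in the gas phase. That is my anchor.

Now I add the vibrations, one term at a time. With zero-point energy in, the step has a barrier of 28.1 kcal/mol in electronic energy with zero-point energy above the reactant at its lowest located minimum at ωB97M-V/def2-TZVP//B3LYP-D3(BJ)/def2-SVP in the gas phase. The enthalpy of activation is the enthalpy of the saddle point minus that of the reactant, with zero-point and thermal energy counted in. For this step I write a barrier of 28.3 kcal/mol in enthalpy above the reactant at its lowest located minimum at ωB97M-V/def2-TZVP//B3LYP-D3(BJ)/def2-SVP in the gas phase. Going from electronic energy to enthalpy at B3LYP-D3(BJ)/def2-SVP in the gas phase lowers the barrier, counted from the reactant at its lowest located minimum, by 1.9 kcal/mol.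

Free energy comes next, and I get a barrier of 28.0 kcal/mol in free energy (harmonic, 1 atm) above the reactant at its lowest located minimum at ωB97M-V/def2-TZVP//B3LYP-D3(BJ)/def2-SVP in the gas phase. Then I treat the low modes and note a barrier of 27.9 kcal/mol in free energy (low modes after Grimme, 1 atm) above the reactant at its lowest located minimum at ωB97M-V/def2-TZVP//B3LYP-D3(BJ)/def2-SVP in the gas phase. Now I switch the standard state. The two free energies become a barrier of 28.0 kcal/mol in free energy (harmonic, 1 M) above the reactant at its lowest located minimum at ωB97M-V/def2-TZVP//B3LYP-D3(BJ)/def2-SVP in the gas phase and a barrier of 27.9 kcal/mol in free energy (low modes after Grimme, 1 M) above the reactant at its lowest located minimum at ωB97M-V/def2-TZVP//B3LYP-D3(BJ)/def2-SVP in the gas phase.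

Now the zero. One molecule enters this step, so I have no partners to separate. I count once more and have a barrier of 30.2 kcal/mol in electronic energy above the minimum at the reactant end of the path at ωB97M-V/def2-TZVP//B3LYP-D3(BJ)/def2-SVP in the gas phase.

Where does the step lead? I look at the far end of the path.

The step has a -26.0 kcal/mol reaction energy in electronic energy between the minima at the two ends of the path at B3LYP-D3(BJ)/def2-SVP in the gas phase.

The step has a -23.2 kcal/mol reaction energy in electronic energy between the minima at the two ends of the path at ωB97M-V/def2-TZVP//B3LYP-D3(BJ)/def2-SVP in the gas phase.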